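In the reaction `c1ccc([C:7]#[N+:8][CH2-:3])cc1.[CH2:9]=[CH2:1]>>c1ccc([C:7]2=[N:8][CH2:3][CH2:1][CH2:9]2)cc1`, a phenyl group sits on C7, and a triple bond joins C7 to N8. N8 bears a formal positive charge and carries C3, a methylene end with a formal negative charge. As drawn, from left to right, this step is a 1,3-dipolar cycloaddition of a nitrile ylide to an alkene. The reacting atoms of the first molecule are the two ends of the chain of C7, N8 and C3: C7 bears the phenyl group and no hydrogen, while C3 bears two hydrogens. The alkene carries no substituent, and its carbons C9 and C1 each bear two hydrogens. Two bonds form between the molecules: C7-C9 joins the phenyl-bearing end to one alkene carbon, and C3-C1 joins the methylene end to the other. C9-C1 drops to a single bond. The triple bond of the first molecule is drawn as a double bond in the product, and both formal charges are gone. New in the product is a five-membered ring of C7, N8, C3, C1 and C9, in which C7 bears the phenyl group and a double bond to nitrogen. Measured from the separated molecules, the two barriers share one level, B3LYP-D3(BJ)/def2-SVP in the gas phase, which also gave geometries and harmonic frequencies; in this class two molecules meet at the saddle point. At absolute zero the vibrations still hold energy, the zero-point energy; its change up to the saddle point corrects the electronic barrier. This step has an electronic barrier of 2.2 kcal/mol; with zero-point energy it stands at 3.8 kcal/mol: a correction of +1.6 kcal/mol. The class is counted over 111 steps: their median correction is +1.3 kcal/mol, and four in five of them fall between +0.9 kcal/mol and +1.6 kcal/mol; the step told here lies at the upper end of that range. On a further step of the class add 1.3 kcal/mol to the electronic barrier and keep a margin of 0.4 kcal/mol: that held in at least four of five counted steps. 2.2 kcal/mol plus 1.3 kcal/mol makes 3.5 kcal/mol; computed: 3.8 kcal/mol; the gap, 0.3 kcal/mol, lies inside the margin.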